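In `C[N:4]1C(=O)C=[C:3](O)[CH2:6]1>>[H]/[C-:6]=[N+:4](\C)C(=O)/C=[CH:3]/O` the reacting atoms carry these groups: C3 bears a hydroxyl group and a double bond to a ring carbon with one hydrogen, C6 bears H6 and one further hydrogen, and N4 bears a methyl group and a carbonyl group.

The bonds that change in this step: a carbon-hydrogen bond forms, a carbon-carbon bond breaks, a carbon-hydrogen bond breaks and a carbon-nitrogen single bond becomes a double bond; the members of its class, steps that start from one molecule, drawn from two public data sets and recomputed here, share this pattern. The sorting looks at the changing bonds and at which of them share an atom, at nothing beyond in the molecule; the members hold up to 10 non-hydrogen atoms.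

What kind of molecule is the reactant? It is a five-membered ring of four carbons and one nitrogen, with an amide link inside the ring. Read from N4, the ring runs through the carbonyl carbon, the carbon with one hydrogen, C3 and C6, and C6 is bonded back to N4.

Which bonds change, and between which atoms? C6-C3 breaks, and the ring opens. C6-H6 breaks and C3-H6 forms in the same step. C6-N4 rises to a double bond.

What do these atoms form at the saddle point? C3, C6 and H6 form a ring of three atoms there, and N4 lies outside it.

What is new in the product? It is an open chain. C3 now bears the former H6, C6 is left with one hydrogen and a formal negative charge, and N4 bears a formal positive charge.

The two barriers told here count from the minimum at the reactant end of the path; in this class one molecule passes through the saddle point; all at B3LYP-D3(BJ)/def2-SVP, geometries and harmonic frequencies too, as an ideal gas at 298.15 K and 1 atm. A free energy of activation holds more than the electronic barrier: the changes in zero-point energy and thermal enthalpy, and the entropy change times minus the temperature. This step's barrier goes from 87.4 kcal/mol in electronic energy to 81.0 kcal/mol in free energy: by -6.4 kcal/mol. Taken alone the entropy term amounts to -1.4 kcal/mol; with one molecule, translation is kept and rotation nearly so, and what changes is vibration.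

The class is counted over 89 steps: their median correction is -5.5 kcal/mol, and four in five of them fall between -6.4 kcal/mol and -4.3 kcal/mol; the step told here lies at the lower end of that range. With only the electronic barrier of a further step in hand: take off 5.5 kcal/mol, keep 1.2 kcal/mol as margin; at least four of five counted steps lay inside. What the median correction gives here, 81.9 kcal/mol, misses the computed 81.0 kcal/mol by 0.9 kcal/mol: inside the margin.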